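At the reactant end of the path stand two molecules, and the whole step as drawn reads `CS(=O)(=O)[N:3]=[N+:2]=[N-:9].CS[C:7]#[C:6]C>>CS[c:7]1[n:9][n:2][n:3](S(C)(=O)=O)[c:6]1C`. One of them is the azide `CS(=O)(=O)[N:3]=[N+:2]=[N-:9]`: a chain of three nitrogen atoms, N3, N2 and N9, with a sulfonyl group on N3, a formal positive charge on N2 and a formal negative charge on N9. The other is the alkyne `CS[C:7]#[C:6]C`, in which a triple bond joins C6 to C7; C6 carries a methyl group, and C7 carries a sulfur atom that holds a methyl group of its own. The step drawn here, read from left to right, is a 1,3-dipolar cycloaddition of an azide to an alkyne.

Lay the two sides next to each other. The product holds a five-membered ring of three nitrogen atoms and two carbon atoms. Two bonds must form to close it: N3-C6 links the nitrogen that bears the sulfonyl group to the carbon that bears the methyl group, and N9-C7 links the end nitrogen of the chain to the carbon that bears the sulfur. N3 keeps its sulfonyl group, C6 its methyl group and C7 its sulfur atom, so the ring carries three substituents. N2 stands between N3 and N9 and takes no new bond. C6-C7, drawn triple in the alkyne, and N2-N9, drawn double in the azide, both end up as bonds of the ring.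

The setting, unless another is named: electronic energy, B3LYP-D3(BJ)/def2-SVP, the gas phase, with a barrier measured from the complex of the two partners. Bond orders are Wiberg bond orders in the IAO basis. The bonds to watch from here on are N3-C6 and N9-C7. Where does the transition state lie? The transition state is reached at 28% of the stretch of the path in which the bonds change.

Look at the distances N3-C6 and N9-C7 on the climb. 25% into the stretch of the path in which the bonds change, the electronic energy at B3LYP-D3(BJ)/def2-SVP in the gas phase stands at 24.6 kcal/mol above the complex of the two partners; N3-C6 is 2.30 Å long (bond order 0.19), N9-C7 is 2.24 Å long (0.25).

How high is the barrier? The calculation finds a barrier of 24.6 kcal/mol at B3LYP-D3(BJ)/def2-SVP in the gas phase, in electronic energy, above the complex of the two partners. Beside it stands a barrier of 27.3 kcal/mol at ωB97M-V/def2-TZVP//B3LYP-D3(BJ)/def2-SVP in the gas phase, in electronic energy, above the complex of the two partners.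

How far have the forming bonds come at the transition state? At the transition state the two forming bonds stand, on average, at 21% of their change in bond order; under 40% counts as early and over 60% as late, so it is early; the per cent of the stretch measures something else, the place on the way. The path runs in one stage.

What lengths do N3-C6 and N9-C7 reach toward the close of the stretch? 98% into the stretch of the path in which the bonds change, the electronic energy at B3LYP-D3(BJ)/def2-SVP in the gas phase stands at 36.2 kcal/mol below the complex of the two partners; N3-C6 is 1.48 Å long (bond order 1.11), N9-C7 is 1.40 Å long (1.25). The path goes on beyond the point at 98% of that stretch: the energy there is still 19.6 kcal/mol above the minimum at the product end of the path. The whole step has a reaction energy of -55.8 kcal/mol at B3LYP-D3(BJ)/def2-SVP in the gas phase, in electronic energy, between the minima at the two ends of the path.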